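Which number is "the barrier" of this step, when one saddle point can be quoted in several ways?

Let us begin with the molecules as drawn. In `CCC=[C:5]=[O:6]`, O6 is doubly bonded to C5, and the neighbour of C5 carries an ethyl group. In `O=[C:9]=[CH:8]Br`, C8 carries a bromine and a hydrogen and is doubly bonded to C9, which has its own oxygen. The product is `CC/C=[C:5]1\[O:6][C:9](=O)[C@H:8]1Br`, and it holds a four-membered ring. Two bonds form, C8-C5 and C9-O6. C8-C9 drops to a single bond, and C5-O6 drops to a single bond.

The step drawn here, read from left to right, is a [2+2] cycloaddition of two ketenes to a 4-alkylidene beta-lactone (the diketene type).

So there are three questions to settle. How high is the barrier? Where does it stand in each kind of energy? From which point is it counted?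

Barriers are counted from the separated molecules; unless something else is named they are given in electronic energy, in the gas phase, at ωB97M-V/def2-TZVP//B3LYP-D3(BJ)/def2-SVP. For this pair of molecules the calculation gives a barrier in electronic energy above the separated molecules at ωB97M-V/def2-TZVP//B3LYP-D3(BJ)/def2-SVP in the gas phase that comes to 18.5 kcal/mol.

Now we walk through the kinds of energy. Next in line is a barrier in electronic energy with zero-point energy above the separated molecules at ωB97M-V/def2-TZVP//B3LYP-D3(BJ)/def2-SVP in the gas phase that comes to 19.5 kcal/mol.

The enthalpy of activation is the heat content of the saddle point minus that of the starting molecules, with vibrational and thermal terms included. Its value here is a barrier in enthalpy above the separated molecules at ωB97M-V/def2-TZVP//B3LYP-D3(BJ)/def2-SVP in the gas phase that comes to 19.1 kcal/mol.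

Free energy comes next, with a barrier in free energy (harmonic, 1 atm) above the separated molecules at ωB97M-V/def2-TZVP//B3LYP-D3(BJ)/def2-SVP in the gas phase that comes to 31.5 kcal/mol. The treatment of the low modes enters with a barrier in free energy (low modes after Grimme, 1 atm) above the separated molecules at ωB97M-V/def2-TZVP//B3LYP-D3(BJ)/def2-SVP in the gas phase that comes to 32.3 kcal/mol. The standard state comes last, and the harmonic treatment gives a barrier in free energy (harmonic, 1 M) above the separated molecules at ωB97M-V/def2-TZVP//B3LYP-D3(BJ)/def2-SVP in the gas phase that comes to 29.6 kcal/mol. The low-mode treatment gives a barrier in free energy (low modes after Grimme, 1 M) above the separated molecules at ωB97M-V/def2-TZVP//B3LYP-D3(BJ)/def2-SVP in the gas phase that comes to 30.4 kcal/mol.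

All of these start from the separated molecules. The two partners also form a complex, and that is a second starting point. From that complex the calculation has a barrier in electronic energy above the complex of the two partners at ωB97M-V/def2-TZVP//B3LYP-D3(BJ)/def2-SVP in the gas phase that comes to 21.4 kcal/mol. With the low modes treated as before, the same start gives a barrier in free energy (low modes after Grimme, 1 atm) above the complex of the two partners at ωB97M-V/def2-TZVP//B3LYP-D3(BJ)/def2-SVP in the gas phase that comes to 24.0 kcal/mol.

How far apart do the two zeros lie? Counted from the complex of the two partners the barrier in electronic energy at B3LYP-D3(BJ)/def2-SVP in the gas phase is 4.0 kcal/mol higher than counted from the separated molecules. Keep basis-set superposition in mind: with a double-zeta basis, partners that sit close use each other's basis functions, so the complex and the saddle point both come out a few kcal/mol too low relative to the separated molecules.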